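Look first at what sits on the reacting atoms. In `COc1ccc([C:6]#[N+:1][S-:9])cc1`, C6 carries the methoxy-bearing aryl ring and is joined to N1, which carries a formal positive charge. S9 stands at the end of that chain with a formal negative charge. In `C[C:2]#[C:5]Br`, C2 carries a methyl group and C5 carries a bromine. The whole change, as drawn, is `COc1ccc([C:6]#[N+:1][S-:9])cc1.C[C:2]#[C:5]Br>>COc1ccc(-[c:6]2[n:1][s:9][c:2](C)[c:5]2Br)cc1`.

As drawn, from left to right, this step is a 1,3-dipolar cycloaddition of a nitrile sulfide to an alkyne.

Which bonds must you draw new? C6-C5 and S9-C2. The product holds a five-membered ring made of sulfur, nitrogen and three carbons.

What would you expect before any calculation? The forecaster reasoned that a high-energy dipole with a weak nitrogen-sulfur bond should add readily. It thought the alkyne lacked a strong acceptor, and it expected this to keep the barrier from being very low. The forecaster argued that the methoxy-bearing aryl group would help by raising the dipole's occupied orbital. For the overall energy, two pi bonds would be traded for two sigma bonds. The forecaster reasoned that the unstable dipole would give way to an aromatic ring, which should release energy. It expected conjugation of the aryl group with the new ring to add further stabilization.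

So how high is the climb? What follows is electronic energy at ωB97M-V/def2-TZVP on geometries from B3LYP-D3(BJ)/def2-SVP in the gas phase wherever nothing else is named, with each barrier counted from the separated molecules. The calculation gives a 12.9 kcal/mol barrier in electronic energy above the separated molecules at ωB97M-V/def2-TZVP//B3LYP-D3(BJ)/def2-SVP in the gas phase. The blind forecast of 14.0 kcal/mol for the barrier in electronic energy above the separated molecules at ωB97M-V/def2-TZVP//B3LYP-D3(BJ)/def2-SVP in the gas phase came out 1.1 kcal/mol too high, which counts as a hit.

But where do you start counting? Start from the complex and you arrive at a 19.4 kcal/mol barrier in electronic energy above the complex of the two partners at ωB97M-V/def2-TZVP//B3LYP-D3(BJ)/def2-SVP in the gas phase. How far apart do the two zeros lie? Counted from the complex of the two partners the barrier in electronic energy at B3LYP-D3(BJ)/def2-SVP in the gas phase is 8.2 kcal/mol higher than counted from the separated molecules. One caution: in a basis of this size each partner borrows the other's basis functions once the two are close, which lowers the complex and the transition state by a few kcal/mol against the separated molecules (basis-set superposition).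

Now keep the geometries and change the method. Keeping the structures of the saddle point and of the minima on both sides as B3LYP-D3(BJ)/def2-SVP gave them, the barrier in electronic energy above the separated molecules in the gas phase is 9.2 kcal/mol at B3LYP-D3(BJ)/def2-SVP, 9.2 kcal/mol at B3LYP-D3(BJ)/6-31G(d), 9.3 kcal/mol at PBE0-D3(BJ)/def2-SVP and 12.9 kcal/mol at ωB97M-V/def2-TZVP. Going from B3LYP-D3(BJ)/def2-SVP to B3LYP-D3(BJ)/6-31G(d)//B3LYP-D3(BJ)/def2-SVP, in electronic energy in the gas phase, moves the barrier, counted from the separated molecules, by 0.0 kcal/mol, which counts as about the same. Going from B3LYP-D3(BJ)/def2-SVP to PBE0-D3(BJ)/def2-SVP//B3LYP-D3(BJ)/def2-SVP, in electronic energy in the gas phase, moves the barrier, counted from the separated molecules, by 0.2 kcal/mol, which counts as about the same.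

What does a surrounding continuum do to the count? Going from the gas phase to a conductor-like polarizable continuum model of acetonitrile at B3LYP-D3(BJ)/def2-SVP, in electronic energy, raises the barrier, counted from the separated molecules, by 2.6 kcal/mol, and going from the gas phase to the SMD (solvation model based on density) continuum model of acetonitrile at B3LYP-D3(BJ)/def2-SVP, in electronic energy, raises the barrier, counted from the separated molecules, by 3.0 kcal/mol. Now take the second solvent. Going from the gas phase to a conductor-like polarizable continuum model of toluene at B3LYP-D3(BJ)/def2-SVP, in electronic energy, raises the barrier, counted from the separated molecules, by 1.3 kcal/mol, and going from the gas phase to the SMD (solvation model based on density) continuum model of toluene at B3LYP-D3(BJ)/def2-SVP, in electronic energy, raises the barrier, counted from the separated molecules, by 2.4 kcal/mol.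

Where does the step lead? It leads to a reaction energy of -81.2 kcal/mol in electronic energy between the minima at the two ends of the path at ωB97M-V/def2-TZVP//B3LYP-D3(BJ)/def2-SVP in the gas phase. The same path shows a reaction energy of -72.2 kcal/mol in electronic energy between the minima at the two ends of the path at B3LYP-D3(BJ)/def2-SVP in the gas phase. The two sides also differ by a reaction energy of -87.7 kcal/mol in electronic energy between the separate, relaxed molecules of the two sides at ωB97M-V/def2-TZVP//B3LYP-D3(BJ)/def2-SVP in the gas phase. The blind forecast of -62.0 kcal/mol for the reaction energy in electronic energy between the separate, relaxed molecules of the two sides at ωB97M-V/def2-TZVP//B3LYP-D3(BJ)/def2-SVP in the gas phase came out 25.7 kcal/mol too high.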